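The reactant side is a three-membered ring of two carbons and a nitrogen, an aziridine; one ring carbon carries a methyl group and a terminal ethynyl group, the other is a methylene.

`C[C@:9]1([C:4]#[CH:1])[NH:7][CH2:3]1>>C[C:9]1=[C:4]=[CH:1][CH2:3][NH:7]1`

The product is drawn as a five-membered ring that holds the nitrogen and two cumulated double bonds. To get there, C9-C3 breaks and C3-C1 forms.

In the order reactant end of the path, transition state, product end, the bonds that change have these Wiberg orders (IAO basis, at B3LYP-D3(BJ)/def2-SVP): C3-C1 0.04, 0.37, 1.01; C9-C3 0.94, 0.41, 0.01; C9-N7 0.93, 0.99, 1.42; C4-C1 2.85, 1.95, 1.71.

C9-C3 is the carbon-carbon edge of the small ring, and C3-C1 joins the ring methylene to the terminal carbon of the ethynyl group. In the calculation, at the transition state C9-C3, which breaks, has gone through 57% of its change in bond order, the most among the bonds that form or break, and C3-C1, which forms, through 34%, the least.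

C3-C1 makes up 66% of the stretching of the two forming and breaking bonds in the transition state's imaginary mode (532i cm-1): the largest share.

Again reactant end, transition state, product end of the path: the labelled atoms' IAO charges, at B3LYP-D3(BJ)/def2-SVP, in e: C3 -0.16, -0.18, -0.17; C9 0.11, 0.27, 0.23; C4 -0.05, -0.30, -0.46; C1 -0.23, -0.18, -0.12; N7 -0.41, -0.39, -0.23.

C4 is the inner carbon of the ethynyl group, bonded directly to the substituted ring carbon, and in the product it is drawn as the middle carbon of the cumulated unit. By the computed charges, among the labelled atoms C4 has become more negative by 0.25 e on the way to the transition state, more than any other.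

C9 is the ring carbon that bears the methyl group and the ethynyl group, with the nitrogen N7 next to it. For this carbon the same analysis shows that among the labelled atoms C9 has become more positive by 0.16 e on the way to the transition state, more than any other.

Reactant end of the path, transition state, product end: in that order, the sum of the Wiberg orders of the changing bonds that end at one atom: C9 (C9-C3 and C9-N7): 1.87, 1.40, 1.43, the transition state's neither the lowest nor the highest of the three by as much as 0.10.

For moving the methylene from the ring carbon to the end of the ethynyl group, the calculation finds a 71.9 kcal/mol barrier in electronic energy above the minimum at the reactant end of the path at ωB97M-V/def2-TZVP//B3LYP-D3(BJ)/def2-SVP in the gas phase.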